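Start with what is on the ring. The step as drawn is `COc1cccc([C:4]2=[CH:6][C@H:3]([SiH3:5])[CH:2]=[CH:7]2)c1>>COc1cccc([C:4]2=[CH:7][C@@H:2]([SiH3:5])[CH:3]=[CH:6]2)c1`. The ring has five carbons. On the left, C3 carries the silyl group and one hydrogen, and it is bonded to C2 and C6. C2 carries one hydrogen. The aryl ring with its methoxy group stands on C4, which is one of neither pair of reacting carbons: it is joined to C3 through C6 and to C2 through C7.

Reading across to the right side, Si5-C3 breaks and Si5-C2 forms. C3-C6 rises to a double bond and C7-C4 rises to a double bond, while C2-C7 drops to a single bond and C4-C6 drops to a single bond.

The step drawn here, read from left to right, is a [1,5]-sigmatropic shift of a silyl group around a cyclopentadiene ring.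

How high is the barrier to this move, and how far does that number differ from one level to another? And how do the two sides compare in energy?

The saddle point and the minima on both sides were optimised at B3LYP-D3(BJ)/def2-SVP, and every other level here is a single point on those geometries. The level is B3LYP-D3(BJ)/def2-SVP in the gas phase and the energies are given in electronic energy, unless something else is named; a barrier is counted from the reactant at its lowest located minimum.

Take the other levels one at a time, with the geometries left as they are. The first brings in a new basis set, and in electronic energy in the gas phase, the change from B3LYP-D3(BJ)/def2-SVP to B3LYP/6-31G(d)//B3LYP-D3(BJ)/def2-SVP moves the barrier, counted from the reactant at its lowest located minimum, by 0.4 kcal/mol, which counts as about the same (this shift includes the effect of dropping the dispersion correction). Next comes another functional on that same basis set, and in electronic energy in the gas phase, the change from B3LYP-D3(BJ)/def2-SVP to M06-2X/6-31G(d)//B3LYP-D3(BJ)/def2-SVP lowers the barrier, counted from the reactant at its lowest located minimum, by 2.1 kcal/mol. A third functional goes back to the basis set of the geometry's own level, and in electronic energy in the gas phase, the change from B3LYP-D3(BJ)/def2-SVP to PBE0-D3(BJ)/def2-SVP//B3LYP-D3(BJ)/def2-SVP lowers the barrier, counted from the reactant at its lowest located minimum, by 2.5 kcal/mol. The remaining level has a basis set of its own, and in electronic energy in the gas phase, the change from B3LYP-D3(BJ)/def2-SVP to ωB97X-D/6-311+G(d,p)//B3LYP-D3(BJ)/def2-SVP moves the barrier, counted from the reactant at its lowest located minimum, by 0.3 kcal/mol, which counts as about the same.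

The barriers themselves come next, in that same order, with the geometry's own level at the head. With the saddle point and the minima on both sides kept as optimised at B3LYP-D3(BJ)/def2-SVP, the barrier in electronic energy above the reactant at its lowest located minimum in the gas phase comes to 14.4 kcal/mol at B3LYP-D3(BJ)/def2-SVP, 14.8 kcal/mol at B3LYP/6-31G(d), 12.3 kcal/mol at M06-2X/6-31G(d), 11.9 kcal/mol at PBE0-D3(BJ)/def2-SVP and 14.6 kcal/mol at ωB97X-D/6-311+G(d,p).

What remains is the comparison of the two sides, the ring with silyl on C3 against the ring with silyl on C2. For the step as drawn, the calculation has a reaction energy of 0.0 kcal/mol in electronic energy between the separate, relaxed molecules of the two sides at B3LYP-D3(BJ)/def2-SVP in the gas phase. Next in the order stand a reaction energy of 0.0 kcal/mol in electronic energy between the separate, relaxed molecules of the two sides at B3LYP/6-31G(d)//B3LYP-D3(BJ)/def2-SVP in the gas phase and a reaction energy of 0.0 kcal/mol in electronic energy between the separate, relaxed molecules of the two sides at M06-2X/6-31G(d)//B3LYP-D3(BJ)/def2-SVP in the gas phase. The list closes with a reaction energy of 0.0 kcal/mol in electronic energy between the separate, relaxed molecules of the two sides at PBE0-D3(BJ)/def2-SVP//B3LYP-D3(BJ)/def2-SVP in the gas phase and a reaction energy of 0.0 kcal/mol in electronic energy between the separate, relaxed molecules of the two sides at ωB97X-D/6-311+G(d,p)//B3LYP-D3(BJ)/def2-SVP in the gas phase.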